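`CC(C)[N+:4](=[CH2:2])[B-:6](F)(F)[CH2:7]/[CH:1]=[CH:5]/C>>CC(C)[N:4]([CH2:2][C@H:5](C)[CH:1]=[CH2:7])[B:6](F)F`

`C/[CH:5]=[CH:1]/[CH2:7][B-:6](F)(F)[N+:4](C1OCCO1)=[CH2:2]>>C[C@@H:5]([CH2:2][N:4](C1OCCO1)[B:6](F)F)[CH:1]=[CH2:7]`

As drawn, from left to right, either reaction is a transfer of the allyl group from boron to the imine carbon within the adduct of an allylborane with an imine, over a ring of six, giving an aminoborane.

The isopropyl member and the 1,3-dioxolan-2-yl member share one skeleton and one set of bond changes. Each reactant is an overall neutral adduct with formal charges on two neighbouring atoms: N4 is positive and B6 negative. N4 carries a double bond to the methylene carbon C2 and a single bond to B6. B6 also holds two fluorines and the methylene carbon C7 of a four-carbon chain, in which C7 is joined to C1, C1 is double-bonded to C5, and C5 bears a methyl group. In both reactions C5-C2 forms and C7-B6 breaks. C1-C7 rises to a double bond, C5-C1 drops to a single bond, and N4-C2 drops to a single bond. The one group that differs sits directly on N4: the isopropyl member has an isopropyl group there, and the 1,3-dioxolan-2-yl member has a five-membered ring with two oxygens, bound to N4 through the carbon between them. No bond of either group forms or breaks. Each product has no formal charges. N4 holds its group, C2 and B6, and B6 keeps its two fluorines. C2 links N4 to C5, and C5 carries a hydrogen, the methyl group and a vinyl group made of C1 and C7. C5 is a stereocentre, drawn with the same configuration in both products.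

One set of geometries, from B3LYP-D3(BJ)/def2-SVP, serves both kinds of energy, and the harmonic frequencies come from there too; for either member a barrier is the height above the reactant at its lowest located minimum; all barriers here come from one level, B3LYP-D3(BJ)/def2-SVP, in the gas phase; gaps of 1.0 kcal/mol or less are left uncalled; the zero-point-corrected energy is the electronic energy plus the zero-point energy of the harmonic vibrations.

In electronic energy, the isopropyl member has a barrier of 7.5 kcal/mol and the 1,3-dioxolan-2-yl member one of 3.9 kcal/mol, a gap of 3.6 kcal/mol with the 1,3-dioxolan-2-yl member as the lower.

For the isopropyl member the barrier in the zero-point-corrected energy is 7.8 kcal/mol, for the 1,3-dioxolan-2-yl member it is 4.3 kcal/mol: the 1,3-dioxolan-2-yl member has the lower barrier, by 3.5 kcal/mol.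

Between electronic energy and the zero-point-corrected energy the two barriers move by +0.3 kcal/mol (the isopropyl member) and +0.4 kcal/mol (the 1,3-dioxolan-2-yl member); taken as the 1,3-dioxolan-2-yl member's barrier less the isopropyl member's, the gap is -3.6 kcal/mol in electronic energy and -3.5 kcal/mol in the zero-point-corrected energy, a move of 0.1 kcal/mol.

Taking the counted pairs of the class together, 101 pairs of 97 reactions, the sizes of the moves have these medians: 0.3 kcal/mol for a barrier, 0.1 kcal/mol for a gap; for eight of ten gaps the move is 0.2 kcal/mol or less; 71 of the pairs have a gap that is called in electronic energy: in the zero-point-corrected energy the order is kept in 69 of these, turned round in none and too close to call in 2; this pair is among those counted.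

For a further pair of this class, the gap in the zero-point-corrected energy is usually found within 0.2 kcal/mol of the gap in electronic energy; the barriers themselves move at least twice as far: 0.3 kcal/mol in the median against 0.1 kcal/mol; none of these numbers says how accurate the harmonic treatment is.

With 0.1 kcal/mol, the move of this pair's gap lies within the allowance of 0.2 kcal/mol; and the order stands: the lower barrier is the 1,3-dioxolan-2-yl member's in electronic energy and in the zero-point-corrected energy.

How often such an estimate holds was counted on some computed cases of the class; for further cases it may hold less often.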